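What does a cyano group on the end of the diene do to its ring closure with an aldehyde?

Let us take it slowly and begin with the drawings. The cyano member starts from the diene `C=C/C=C/C#N` and the aldehyde `CC(C)C=O`, and its labelled step is `N#C/[CH:9]=[CH:2]/[CH:3]=[CH2:4].CC(C)[CH:8]=[O:5]>>CC(C)[C@@H:8]1[C@@H:9](C#N)[CH:2]=[CH:3][CH2:4][O:5]1`. The hydrogen member starts from the diene `C=CC=C` and that same aldehyde, and its labelled step is `[CH2:9]=[CH:2][CH:3]=[CH2:4].CC(C)[CH:8]=[O:5]>>CC(C)[C@H:8]1[CH2:9][CH:2]=[CH:3][CH2:4][O:5]1`. Now find the reacting atoms. The diene runs C9, C2, C3, C4, and the aldehyde brings its carbonyl carbon C8 and its oxygen O5. Two bonds form: C9-C8 at one end and C4-O5 at the other. Meanwhile C2-C3 rises to a double bond, and C9-C2, C3-C4 and C8-O5 each drop to a single bond. At the transition state the reacting atoms form a ring of six atoms, and the shape is exo in both members. The isopropyl group on C8 appears in both drawings. The one change is on C9, which carries a cyano group in one member and a hydrogen in the other. That group sits directly on an atom that gains a bond.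

From the structures alone the forecaster reasoned that the diene would push electron density into the carbonyl carbon. It reasoned that the nucleophilic character of C9 would be the decisive quantity. It thought that the cyano group would pull density out of the diene at the very atom that would have to donate. The forecaster expected the hydrogen member to have the lower barrier, and it guessed a definite gap between the two members.

What follows is electronic energy at ωB97M-V/def2-TZVP on geometries from B3LYP-D3(BJ)/def2-SVP in the gas phase wherever nothing else is named, with each barrier counted from the separated molecules. On the order of the two members, the blind forecast that the hydrogen member would have the lower barrier does not hold: the barrier in electronic energy above the separated molecules at ωB97M-V/def2-TZVP//B3LYP-D3(BJ)/def2-SVP in the gas phase for the cyano member, 26.4 kcal/mol, is lower than that for the hydrogen member, 27.9 kcal/mol. The blind forecast of 2.0 kcal/mol for the gap by which the hydrogen member would lie below the other, both barriers taken in electronic energy above the separated molecules at ωB97M-V/def2-TZVP//B3LYP-D3(BJ)/def2-SVP in the gas phase, came out 3.5 kcal/mol too large. Written from one member to the other, the barrier in electronic energy above the separated molecules at ωB97M-V/def2-TZVP//B3LYP-D3(BJ)/def2-SVP in the gas phase of the cyano member lies 1.5 kcal/mol below that of the hydrogen member. The geometry calculation has its own pair of barriers: the barrier in electronic energy above the separated molecules at B3LYP-D3(BJ)/def2-SVP in the gas phase for the cyano member, 21.3 kcal/mol, is lower than that for the hydrogen member, 22.8 kcal/mol.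

Now open up each transition state, one bond at a time. The cyano group stands on C9. The bond to ask about next is C9-C8. C9-C8 at the transition state of the hydrogen member, 2.06 Å, is shorter than that bond at the transition state of the cyano member, 2.19 Å. Now walk to the opposite end of the diene, where C4 meets O5. C4-O5 at the transition state of the hydrogen member, 2.02 Å, is longer than that bond at the transition state of the cyano member, 1.89 Å.

Distances are one measure, and you will also want to know how much of each bond change has happened. Here by bond order is meant the Wiberg bond order in the IAO basis, at B3LYP-D3(BJ)/def2-SVP. The two members are about the same in the mean share of their change in bond order that the two forming bonds have made and the synchronicity, all at the transition state. Along the path, the transition state is central in both members.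

Finally, look at where the step ends, with the ring closed. The reaction energy in electronic energy between the separate, relaxed molecules of the two sides at ωB97M-V/def2-TZVP//B3LYP-D3(BJ)/def2-SVP in the gas phase for the hydrogen member, -26.7 kcal/mol, is lower than that for the cyano member, -24.5 kcal/mol.

How does the C4-O5 distance at the transition state go with the barrier in this pair?

In this pair the lower barrier in electronic energy above the separated molecules at ωB97M-V/def2-TZVP//B3LYP-D3(BJ)/def2-SVP in the gas phase goes with the shorter C4-O5 distance at the transition state.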